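`CCC(=O)[C:3]([O:5][CH2:6][C:4]#[CH:8])=[CH2:9]`

How high is the barrier of this step, and what does that number depend on? The ring of six atoms in which the bonds change runs through C9, C3, O5, C6, C4 and C8 in `CCC(=O)[C:3]([O:5][CH2:6][C:4]#[CH:8])=[CH2:9]>>CCC(=O)[C:3](=[O:5])[CH2:9][CH:8]=[C:4]=[CH2:6]`. The step drawn here, read from left to right, is a propargyl Claisen-type [3,3]-sigmatropic rearrangement to an allene. Around that ring, C9-C8 forms and O5-C6 breaks. C3-O5 rises to a double bond, C6-C4 rises to a double bond, and C9-C3 drops to a single bond. C4-C8 is drawn triple on the left and double on the right. C3 carries the ethyl ketone group on both sides of the arrow, and the product is a diketone with an allene at the end of its chain.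

How far above the reactant does the saddle point stand? How does that figure move from one kind of energy to the next? What do other levels of theory give on the same geometries, and what does a continuum medium do? Where does the step end?

The level is ωB97M-V/def2-TZVP//B3LYP-D3(BJ)/def2-SVP in the gas phase and the energies are given in electronic energy, unless something else is named; a barrier is counted from the reactant at its lowest located minimum. The starting figure is a barrier of 29.9 kcal/mol in electronic energy above the reactant at its lowest located minimum at ωB97M-V/def2-TZVP//B3LYP-D3(BJ)/def2-SVP in the gas phase. The first rung of the ladder is a barrier of 28.4 kcal/mol in electronic energy with zero-point energy above the reactant at its lowest located minimum at ωB97M-V/def2-TZVP//B3LYP-D3(BJ)/def2-SVP in the gas phase. As a shift, going from electronic energy to electronic energy with zero-point energy at B3LYP-D3(BJ)/def2-SVP in the gas phase lowers the barrier, counted from the reactant at its lowest located minimum, by 1.5 kcal/mol. The second rung is a barrier of 28.1 kcal/mol in enthalpy above the reactant at its lowest located minimum at ωB97M-V/def2-TZVP//B3LYP-D3(BJ)/def2-SVP in the gas phase. For this rung, going from electronic energy to enthalpy at B3LYP-D3(BJ)/def2-SVP in the gas phase lowers the barrier, counted from the reactant at its lowest located minimum, by 1.8 kcal/mol. Free energy forms the third rung, with a barrier of 28.9 kcal/mol in free energy (harmonic, 1 atm) above the reactant at its lowest located minimum at ωB97M-V/def2-TZVP//B3LYP-D3(BJ)/def2-SVP in the gas phase.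

The treatment of low modes after Grimme gives each vibration an entropy between that of a harmonic oscillator and that of a free rotor, closer to the rotor the softer the vibration, while zero-point energy and enthalpy stay harmonic. With that treatment the calculation arrives at a barrier of 28.9 kcal/mol in free energy (low modes after Grimme, 1 atm) above the reactant at its lowest located minimum at ωB97M-V/def2-TZVP//B3LYP-D3(BJ)/def2-SVP in the gas phase. The standard state is the final setting on this ladder: the harmonic route gives a barrier of 28.9 kcal/mol in free energy (harmonic, 1 M) above the reactant at its lowest located minimum at ωB97M-V/def2-TZVP//B3LYP-D3(BJ)/def2-SVP in the gas phase, and the route after Grimme gives a barrier of 28.9 kcal/mol in free energy (low modes after Grimme, 1 M) above the reactant at its lowest located minimum at ωB97M-V/def2-TZVP//B3LYP-D3(BJ)/def2-SVP in the gas phase.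

Now the levels of theory, with the structures held fixed. On the geometries optimised at B3LYP-D3(BJ)/def2-SVP, the saddle point's and those of the minima on both sides, the barrier in electronic energy above the reactant at its lowest located minimum in the gas phase comes to 25.6 kcal/mol at B3LYP-D3(BJ)/def2-SVP, 24.9 kcal/mol at B3LYP-D3(BJ)/def2-TZVP, 29.4 kcal/mol at M06-2X/6-31G(d), 24.3 kcal/mol at PBE0-D3(BJ)/def2-TZVP and 29.9 kcal/mol at ωB97M-V/def2-TZVP. Set against the level of the geometry, in electronic energy in the gas phase, the change from B3LYP-D3(BJ)/def2-SVP to B3LYP-D3(BJ)/def2-TZVP//B3LYP-D3(BJ)/def2-SVP moves the barrier, counted from the reactant at its lowest located minimum, by 0.7 kcal/mol, which counts as about the same. Next, in electronic energy in the gas phase, the change from B3LYP-D3(BJ)/def2-SVP to M06-2X/6-31G(d)//B3LYP-D3(BJ)/def2-SVP raises the barrier, counted from the reactant at its lowest located minimum, by 3.8 kcal/mol. Then, in electronic energy in the gas phase, the change from B3LYP-D3(BJ)/def2-SVP to PBE0-D3(BJ)/def2-TZVP//B3LYP-D3(BJ)/def2-SVP lowers the barrier, counted from the reactant at its lowest located minimum, by 1.3 kcal/mol.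

Continuum media come at the end of the survey. For the first medium, going from the gas phase to a conductor-like polarizable continuum model of acetonitrile at B3LYP-D3(BJ)/def2-SVP, in electronic energy, moves the barrier, counted from the reactant at its lowest located minimum, by 0.0 kcal/mol, which counts as about the same, and going from the gas phase to the SMD (solvation model based on density) continuum model of acetonitrile at B3LYP-D3(BJ)/def2-SVP, in electronic energy, moves the barrier, counted from the reactant at its lowest located minimum, by 0.8 kcal/mol, which counts as about the same. For the second medium, going from the gas phase to a conductor-like polarizable continuum model of toluene at B3LYP-D3(BJ)/def2-SVP, in electronic energy, moves the barrier, counted from the reactant at its lowest located minimum, by 0.0 kcal/mol, which counts as about the same, and going from the gas phase to the SMD (solvation model based on density) continuum model of toluene at B3LYP-D3(BJ)/def2-SVP, in electronic energy, moves the barrier, counted from the reactant at its lowest located minimum, by 1.0 kcal/mol, which counts as about the same.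

The path leads to the product `C=C=CCC(=O)C(=O)CC`. The step has a reaction energy of -22.6 kcal/mol in electronic energy between the minima at the two ends of the path at B3LYP-D3(BJ)/def2-SVP in the gas phase. The path shows a reaction energy of -21.7 kcal/mol in electronic energy between the minima at the two ends of the path at ωB97M-V/def2-TZVP//B3LYP-D3(BJ)/def2-SVP in the gas phase.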